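Here are the bonds to make and break, drawn with their labels: `[H]/N=[CH:8]/[NH:4][C:2](N)=[O:5]>>[H]/N=[CH:8]/[O:5]/[C:2](N)=[N:4]/[H]`. This step is classed by the bonds that change in it: a carbon-oxygen bond forms, a carbon-nitrogen bond breaks, a carbon-nitrogen single bond becomes a double bond and a carbon-oxygen double bond becomes a single bond; the other members are steps that start from one molecule, taken from two public data sets and computed anew, that share this pattern. In the steps of one class the same bonds change and the same ones share an atom; the members have at most 10 non-hydrogen atoms. C8-O5 has to be made and N4-C8 has to be broken. The reactant is a urea that carries an imine unit on one of its nitrogens. C8 is the imine carbon: it bears one hydrogen, a double bond to a nitrogen with its own hydrogen, and a single bond to N4. N4 bears one hydrogen and links C8 to C2. C2 is the carbonyl carbon, with O5 doubly bound to it and an amino group as its third substituent. O5 bears nothing else. The four reacting atoms are linked in the sequence C8, N4, C2, O5, with C8 and O5 as the two ends of that chain. Alongside the two bonds named, N4-C2 rises to a double bond and C2-O5 drops to a single bond. In the product O5 bears both carbons, C8 and C2, and N4 bears C2 and its hydrogen. At the saddle point C8, N4, C2 and O5 form a ring of four atoms. Geometries from B3LYP-D3(BJ)/def2-SVP; on them electronic energies in the gas phase, barriers from the minimum at the reactant end of the path. The barrier of this step: 62.9 kcal/mol at B3LYP/def2-SVP; 63.2 kcal/mol at B3LYP-D3(BJ)/def2-SVP; the move, +0.3 kcal/mol. That move has a median of +0.3 kcal/mol in its class (122 steps computed alike) and runs from -0.5 kcal/mol to +1.0 kcal/mol in eight of ten: this step lies inside that span. A small median move, +0.3 kcal/mol: the allowance is what to mind; for a next step of this class computed alike, add the class's median to its barrier at B3LYP/def2-SVP and allow 0.8 kcal/mol either way for the barrier at B3LYP-D3(BJ)/def2-SVP: in the class itself that held for eight of ten or more of the steps. Left as it stands, this step's 62.9 kcal/mol at B3LYP/def2-SVP lies 0.3 kcal/mol from its barrier at B3LYP-D3(BJ)/def2-SVP; adding the median gives 63.2 kcal/mol and leaves 0.0 kcal/mol: within the allowance. The 122 steps counted include this step.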